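Given `C=C[CH2:5][NH:1][C:4](C)(C)[CH3:2]>>C=C/[CH:5]=[NH+:1]/[C-:4](C)C.[CH4:2]`, with C2-H5 to be made and C4-C2 and C5-H5 to be broken, how high is the barrier of this step, and what margin does a further step like it need?

In this step, as in every member of its class, a carbon-hydrogen bond forms, a carbon-carbon bond breaks, a carbon-hydrogen bond breaks and a carbon-nitrogen single bond becomes a double bond; the members are steps that start from one molecule, all from two public data sets and recomputed here. Of a structure only the changing bonds, and which of them have an atom in common, decide on membership; 10 non-hydrogen atoms is the largest member's size.

Take the bonds by their labels. C2-H5 forms, while C4-C2 and C5-H5 break. Two atoms link these changes: H5 belongs to both C2-H5 and C5-H5, and C2 belongs to both C2-H5 and C4-C2. The reactant `C=C[CH2:5][NH:1][C:4](C)(C)[CH3:2]` is a neutral secondary amine. Its nitrogen N1 bears one hydrogen, an allyl group and a tert-butyl group. C5 is the methylene carbon of the allyl group; it is bonded to N1 and to the vinyl group, and it bears H5 and a second hydrogen. C4 is the quaternary carbon of the tert-butyl group, bonded to N1 and to three methyl carbons, of which C2 is one. Two molecules stand on the product side. One is methane, `[CH4:2]`, in which C2 now holds the former H5 as its fourth hydrogen. The other is `C=C/[CH:5]=[NH+:1]/[C-:4](C)C`, drawn with a double bond between N1 and C5 and with two formal charges, positive on N1 and negative on C4. C5 now bears one hydrogen, and C4 bears two methyl groups.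

Both barriers count from the minimum at the reactant end of the path, at B3LYP-D3(BJ)/def2-SVP, with geometries and harmonic frequencies of that level, as an ideal gas at 298.15 K and 1 atm; in this class one molecule passes through the saddle point. A free energy of activation holds more than the electronic barrier: the changes in zero-point energy and thermal enthalpy, and the entropy change times minus the temperature. This step's barrier: 70.5 kcal/mol in electronic energy, 64.7 kcal/mol in free energy; the correction is -5.8 kcal/mol. Taken alone the entropy term amounts to -0.7 kcal/mol; with one molecule, translation is kept and rotation nearly so, and what changes is vibration. 69 steps counted for the class: a median correction of -6.3 kcal/mol, four in five between -7.3 kcal/mol and -4.1 kcal/mol; this step's correction lies inside that range. An estimate for a further step of the class: its electronic barrier with 6.3 kcal/mol taken off, give or take 2.2 kcal/mol; at least four counted steps in five bear that out. Here: 64.2 kcal/mol with the median correction, 64.7 kcal/mol by the calculation: 0.5 kcal/mol apart, inside the margin. With the geometries unchanged, a better level, ωB97M-V/def2-TZVP, gives this step an electronic barrier of 79.1 kcal/mol.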